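Two bonds to make and one to break stand on the board in `CC(C)(C(F)(F)F)[C:9]#[CH:7].C[S:1][OH:8]>>CC(C)(C(F)(F)F)[C:9](=[CH2:7])[S@@:1](C)=[O:8]`: C7-H8 and C9-S1 form, and O8-H8 breaks. The step drawn here, read from left to right, is a syn addition of a sulfenic acid to an alkyne over five centres, giving the vinyl sulfoxide. Partner A is `[CH:7]#[C:9]C(C)(C)C(F)(F)F`, which bears C7 and C9, and partner B is `C[S:1][OH:8]`, which bears S1, H8 and O8.

Let us read the groups off the drawing. C7 is the terminal carbon of the triple bond and already carries one hydrogen. C9 carries a quaternary carbon with two methyl groups and a trifluoromethyl group. On the other molecule, S1 carries a methyl group and O8, and H8 sits on O8. H8 has to pass from O8 to C7, S1 has to attach to C9, and S1 stays joined to O8.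

That leaves us with several questions. Do these changes run in one stage or in several? How far has each bond come at the saddle point? What happens to the charge on the atoms that meet? What does it cost to bend each partner into shape, and how high is the barrier?

We begin with the path. Along the path the bonds change in one stage. The optimised saddle point has 1.45 Å for C7-H8 and 2.39 Å for C9-S1 and 1.15 Å for O8-H8 at the transition state. For comparison, the ends of the path have O8-H8 measuring 0.98 Å at the reactant end of the path, then C7-H8 measuring 1.10 Å at the product end of the path and C9-S1 measuring 1.86 Å.

To say how far each bond has come, we need a scale: bond orders are Wiberg bond orders in the IAO basis and charges are IAO charges, at B3LYP-D3(BJ)/def2-SVP. Take the hydrogen that moves: along the path O8-H8 and C7-H8 change together, and O8-H8 and C7-H8 are about equally far along at the transition state. For the new bond to sulfur, C9-S1 stands at 45% of its change in bond order at the transition state. Where between the two ends does that place the saddle point? The three forming and breaking bonds have made 40% of their change in bond order on average, and the saddle point is early.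

What moves in the mode that crosses the saddle? The calculation finds a single imaginary frequency of 797i cm-1. Of the stretching of the three forming and breaking bonds in the imaginary mode, C7-H8 makes up 55%, and of the stretching of the three forming and breaking bonds in the imaginary mode, O8-H8 makes up 43%.

Now the charges, atom by atom. S1 carries 0.33 e on S1 at the reactant end of the path and 0.61 e on S1 at the transition state. C7 carries -0.23 e on C7 at the reactant end of the path and -0.34 e on C7 at the transition state.

We turn to energies. Unless the sentence names something else, read every energy as electronic energy at ωB97M-V/def2-TZVP on geometries from B3LYP-D3(BJ)/def2-SVP in the gas phase and every barrier as measured from the separated molecules. How high is the climb? The computed answer is a barrier of 13.1 kcal/mol above the separated molecules, in electronic energy at ωB97M-V/def2-TZVP//B3LYP-D3(BJ)/def2-SVP in the gas phase. And what does the bending cost? The 21.0 kcal/mol of electronic energy to distort partner A, the 17.5 kcal/mol of electronic energy to distort partner B and the electronic interaction energy of -31.6 kcal/mol between them add up to the barrier of 6.9 kcal/mol in electronic energy above the separated molecules at B3LYP-D3(BJ)/def2-SVP in the gas phase. Where does the step end? It closes with a reaction energy that comes to -27.8 kcal/mol between the separate, relaxed molecules of the two sides, in electronic energy at ωB97M-V/def2-TZVP//B3LYP-D3(BJ)/def2-SVP in the gas phase.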